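Here is the problem as it is set. Take the reaction `C[C:5]#[N:1].O[CH:9]([OH:4])[CH3:2]>>O[CH:9]=[O:4].C[C:5](=[NH:1])[CH3:2]`, in which `CC#N` and `CC(O)O` give `O=CO` and `CC(C)=N`. How high is the barrier, and how long are the four forming and breaking bonds at the transition state? The convention is this: unless something else is named, an energy here is an electronic energy at B3LYP-D3/TZVP in the gas phase, and a barrier is counted from the separate reactants, each as the data set optimised it on its own. The saddle point and the energies, at B3LYP-D3/TZVP, come from the RGD1 data set, which assigned the saddle point to this reaction with a trained classifier and reports no path followed from it at a DFT level; ours, on the data set's geometries, are the bond orders and charges, at B3LYP-D3(BJ)/def2-SVP.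

Now the solution, and you begin with the drawings. What changes between the two sides? In the diol, the methyl carbon C2 is bonded to C9, and H4 sits on O4. In the products, C2 is bonded to the former nitrile carbon C5, and the former H4 sits on N1. So C2-C5 forms, H4-N1 forms, C9-C2 breaks and O4-H4 breaks. C9-O4 rises to a double bond, which gives the acid. The triple bond of the nitrile is drawn as a double bond in the imine.

What kind of transition state is this? Count the reacting atoms round: C2, C9, O4, H4, N1, C5. That is a ring of six atoms, with a methyl group and a hydrogen handed over between the two molecules.

What would you expect for the height of the barrier? The forecaster reasoned that the hydrogen transfer should cost little. It thought that the methyl transfer would be the hard part, since a methyl carbon was pictured as having no good way to bridge two carbons. The forecaster argued that the remaining hydroxyl group on C9 could help the new carbonyl, but that this would not remove the cost of the carbon transfer. For the hydrogen, the forecaster expected an oxygen-hydrogen bond that would be stretched but not fully broken.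

How high, then? The calculation gives a barrier in electronic energy at B3LYP-D3/TZVP in the gas phase (above the separate reactants, each as the data set optimised it on its own) that comes to 65.6 kcal/mol. On the barrier: the blind forecast of 66.0 kcal/mol for the barrier in electronic energy at B3LYP-D3/TZVP in the gas phase (above the separate reactants, each as the data set optimised it on its own) came out 0.4 kcal/mol too high, which counts as a hit. Across the two sides the calculation gives a -5.0 kcal/mol reaction energy in electronic energy at B3LYP-D3/TZVP in the gas phase (between the molecules of the two sides, each as the data set optimised it on its own). For the way back it gives a reverse barrier of 70.6 kcal/mol in electronic energy at B3LYP-D3/TZVP in the gas phase (above the separate products, each as the data set optimised it on its own).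

Where do the atoms stand in the ring? The saddle point of the calculation shows lengths of 2.25 Å for C2-C5 and 1.30 Å for H4-N1 and 2.23 Å for C9-C2 and 1.17 Å for O4-H4 at the transition state. On the bond to nitrogen: the forecast of 1.25 Å for H4-N1 came out 0.05 Å too short, which counts as a hit. On the bond to oxygen: the forecast of 1.18 Å for O4-H4 came out 0.01 Å too long, which counts as a hit.

How far has each bond changed? You need a definition for that: bond orders are Wiberg bond orders in the IAO basis and charges are IAO charges, at B3LYP-D3(BJ)/def2-SVP on the data set's geometries. For the methyl group the calculation finds that C9-C2 has made 60% of its change in bond order at the transition state, and that C2-C5 has made 34% of its change in bond order. On these two bonds: at the transition state, C2-C5 is less advanced than C9-C2. For the hydrogen it finds that O4-H4 has made 48% of its change in bond order at the transition state, and that H4-N1 has made 45% of its change in bond order. Over the whole ring, the four forming and breaking bonds have made 47% of their change in bond order on average, and the transition state is central. The calculation also gives a synchronicity of 0.90 at the transition state.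

What does the methyl carbon look like between its two partners? The calculation puts C2 with a charge of -0.60 e at the transition state, beside C9 with a charge of 0.37 e and C5 with a charge of 0.20 e.

Answer: a barrier of 65.6 kcal/mol in electronic energy at B3LYP-D3/TZVP in the gas phase (above the separate reactants, each as the data set optimised it on its own); C2-C5 at 2.25 Å and H4-N1 at 1.30 Å and C9-C2 at 2.23 Å and O4-H4 at 1.17 Å at the transition state.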